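Chloride in, chloride out: the forecaster thought of a backside substitution at a saturated carbon as soon as it saw the structures. I write the step down to keep the labels straight: `[Cl-:2].C=C[CH2:3][Cl:7]>>C=C[CH2:3][Cl:2].[Cl-:7]`. One chloride ion arrives. One allylic chloride waits for it. Cl2-C3 forms. C3-Cl7 breaks. The vinyl group sits next to C3 and stays as drawn.

Now the retelling. The forecaster reasoned that the entering and the leaving group are the same ion, so the two sides of the step should be equal in energy. It reasoned that the saddle point would then be symmetric, and that its two partial bonds should have one and the same length. From that symmetry it concluded that the transition state would be central. For the barrier, the forecaster argued that the neighbouring double bond could overlap with the orbital on C3 that the two chlorides share, which should spread the charge and ease the climb. It thought that the vinyl group would hamper the approach from the back very little. It judged that a polar aprotic medium would steady the free ion only in part, so some barrier should remain. For the lengths, the forecaster pictured an ordinary single bond between carbon and chlorine and expected each partial bond to be a stretched version of it. It thought the allylic neighbour might push the chlorides out a touch further.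

I name the players before going on: partner A is `[Cl-]`, which bears Cl2, and partner B is `C=CCCl`, which bears C3 and Cl7.

Geometry comes next. I start from the bond that has to go, and the optimised path has C3-Cl7 measuring 1.85 Å at the reactant end of the path. At the saddle point I find Cl2-C3 measuring 2.54 Å at the transition state. On that distance, the forecast of 2.32 Å for Cl2-C3 was 0.22 Å too short. The other side of C3 shows C3-Cl7 measuring 2.54 Å. The forecast of 2.32 Å for C3-Cl7 was 0.22 Å too short.

How far have the two bonds come? A word on the bookkeeping: the bond orders are of Wiberg's kind, in the IAO basis and the charges are IAO charges, at B3LYP-D3(BJ)/ma-def2-SVP (with p functions on hydrogen). The saddle point carries a Cl2-C3 bond order of 0.32 at the transition state and a C3-Cl7 bond order of 0.32. I commit to the overall measure, which is that on average the two forming and breaking bonds stand at 50% of their change in bond order. As to where the saddle point lies along the path, the blind forecast that the transition state would be central holds: this is a central transition state.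

Now the energies, and the convention for them: what follows is electronic energy at ωB97X-D/def2-TZVP on geometries from B3LYP-D3(BJ)/ma-def2-SVP (with p functions on hydrogen) in a conductor-like polarizable continuum model of acetonitrile wherever nothing else is named, with each barrier counted from the separated molecules; the geometries were optimised in that medium too. I check the balance of the two sides and get a 0.0 kcal/mol reaction energy in electronic energy between the separate, relaxed molecules of the two sides at ωB97X-D/def2-TZVP//B3LYP-D3(BJ)/ma-def2-SVP (with p functions on hydrogen) in a conductor-like polarizable continuum model of acetonitrile. The height of the climb is the remaining question. The calculation answers with a barrier in electronic energy above the separated molecules at ωB97X-D/def2-TZVP//B3LYP-D3(BJ)/ma-def2-SVP (with p functions on hydrogen) in a conductor-like polarizable continuum model of acetonitrile that comes to 20.2 kcal/mol. Against that figure, the blind forecast of 16.0 kcal/mol for the barrier in electronic energy above the separated molecules at ωB97X-D/def2-TZVP//B3LYP-D3(BJ)/ma-def2-SVP (with p functions on hydrogen) in a conductor-like polarizable continuum model of acetonitrile was 4.2 kcal/mol too low.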